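`C[O:6]/[CH:4]=[CH:2]\[N:5]=O`

Four atoms make up the ring in which everything happens at the saddle point: O6, C4, C2 and N5. In the starting material `C[O:6]/[CH:4]=[CH:2]\[N:5]=O` three of the ring's sides are already bonds. The methoxy oxygen O6 sits on C4, C4 is doubly bonded to C2, and C2 carries the nitroso nitrogen N5. The two hetero groups stand on the same side of the double bond, as the drawing shows. The fourth side, O6-N5, forms. In the same step C2-N5 breaks and C4-O6 breaks. What leaves is the two-carbon unit as `C#C`, and the methoxy and nitroso groups end up joined to each other in `CON=O`. The whole change is `C[O:6]/[CH:4]=[CH:2]\[N:5]=O>>C[O:6][N:5]=O.[CH:2]#[CH:4]`.

For someone who wants to know whether a compound like this falls apart, the number of interest is the barrier, and a barrier always belongs to some level of theory. A word on conventions comes before any energy: barriers are counted from the minimum at the reactant end of the path; unless something else is named they are given in electronic energy, in the gas phase, at B3LYP-D3(BJ)/def2-SVP. The saddle point and the minima on both sides were optimised at that level, and the other levels are single points on those structures. How much does the barrier move when the dispersion term is left out? How much does it move at the other level on offer? And how high is it in each case?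

The shifts come before the barriers. On the dispersion term the calculation gives a plain answer: at B3LYP-D3(BJ)/def2-SVP, in electronic energy, the D3(BJ) dispersion term moves the barrier, counted from the minimum at the reactant end of the path, by 0.7 kcal/mol, which counts as about the same. The change of level is the next thing to look at, and here the calculation finds that, set against B3LYP-D3(BJ)/def2-SVP, M06-2X/def2-TZVP//B3LYP-D3(BJ)/def2-SVP raises the barrier, counted from the minimum at the reactant end of the path, by 8.1 kcal/mol, both in electronic energy in the gas phase.

Now the barriers themselves. The calculation finds that, with the saddle point and the minima on both sides kept as optimised at B3LYP-D3(BJ)/def2-SVP, the barrier in electronic energy above the minimum at the reactant end of the path in the gas phase comes to 78.5 kcal/mol at B3LYP-D3(BJ)/def2-SVP, 79.2 kcal/mol at B3LYP/def2-SVP and 86.6 kcal/mol at M06-2X/def2-TZVP.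

The cost of the overall change is a separate matter. At the geometry's own level the calculation gives a 39.5 kcal/mol reaction energy in electronic energy between the minima at the two ends of the path at B3LYP-D3(BJ)/def2-SVP in the gas phase. Next comes a 37.9 kcal/mol reaction energy in electronic energy between the minima at the two ends of the path at B3LYP/def2-SVP//B3LYP-D3(BJ)/def2-SVP in the gas phase. The calculation then gives a 37.0 kcal/mol reaction energy in electronic energy between the minima at the two ends of the path at M06-2X/def2-TZVP//B3LYP-D3(BJ)/def2-SVP in the gas phase.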